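`CCC[C@@H:7](C)[C:9](=O)[N:5]=[N+:3]=[N-:2]>>CCC[C@@H:7](C)[N:5]=[C:9]=O.[N:3]#[N:2]`

`COC[C@H:7](C)[C:9](=O)[N:5]=[N+:3]=[N-:2]>>COC[C@H:7](C)[N:5]=[C:9]=O.[N:3]#[N:2]`

The two reactions drawn here belong to one class: read from left to right, each is a Curtius rearrangement.

The one change: the propyl member has a propyl group on C7, and the methoxymethyl member has a methoxymethyl group there, with an oxygen atom in the place of the propyl chain's middle methylene. The connectivity of the rest is the same. Each starting molecule is an acyl azide. C7 carries a hydrogen, a methyl group, the varied group and the carbonyl carbon C9, and C9 carries the carbonyl oxygen and the azide chain N5, N3, N2. The drawn bond changes are shared by both members: C7-N5 forms, C7-C9 breaks and N5-N3 breaks. Two other bonds differ in drawn order between the ends of the arrow: C9-N5, single in the azide, rises to a double bond, and N3-N2, double in the azide, is triple in the product. The varied group sits directly on C7, an atom where one bond forms and one breaks. In the methoxymethyl member, its oxygen stands two bonds away from C7. Each member gives two products: an isocyanate, with C7 bonded to N5 and the varied group still on C7, and dinitrogen, made of N3 and N2.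

The barriers are given in electronic energy, all of them at B3LYP-D3(BJ)/def2-SVP; both members' barriers are counted from the reactant at its lowest located minimum; the energies in both media rest on the geometries optimised in the gas phase; a gap is called only where it is larger than 1.0 kcal/mol. The barriers in the gas phase are 34.1 kcal/mol for the propyl member and 35.7 kcal/mol for the methoxymethyl member; the gap is 1.6 kcal/mol, and the lower barrier is the propyl member's. In a conductor-like polarizable continuum model of toluene one finds a barrier of 33.3 kcal/mol for the propyl member and of 34.9 kcal/mol for the methoxymethyl member: the two lie 1.6 kcal/mol apart, and the propyl member has the lower barrier. The change from the gas phase to the conductor-like model of toluene moves the propyl member's barrier by -0.8 kcal/mol and the methoxymethyl member's by -0.8 kcal/mol: taken as the methoxymethyl member's barrier less the propyl member's, the gap is +1.6 kcal/mol before the change and after, the same to the tenth. With 238 pairs of 183 reactions of this class counted, by size, the median move is 0.8 kcal/mol for a barrier and 0.1 kcal/mol for a gap, and eight gaps of ten move by 0.3 kcal/mol or less; 100 of the pairs have a gap that is called in the gas phase: in the conductor-like model of toluene the order is kept in 91 of these, turned round in none and too close to call in 9; this pair is among those counted. Should a further pair of this class come up, carry the gap over from the gas phase to the conductor-like model of toluene unchanged and allow 0.3 kcal/mol, which covers eight cases of ten; against a gap's 0.1 kcal/mol, a barrier's own median move is 0.8 kcal/mol: twice as much or more; the 0.3 kcal/mol comes from the spread of the gaps' moves and says nothing of the error of the continuum model. The gap of this pair moves by 0.0 kcal/mol, which lies within the 0.3 kcal/mol that covers eight cases of ten; the pair's order holds: the propyl member has the lower barrier in the gas phase and in the conductor-like model of toluene.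

How often such an estimate holds was counted on some computed cases of the class; for further cases it may hold less often.

On the same geometries the more reliable ωB97M-V/def2-TZVP gives gas-phase barriers of 26.2 kcal/mol for the propyl member and 27.9 kcal/mol for the methoxymethyl member.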